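Given `COC(=O)c1ccc(S[C:4]([O:5][CH2:9][CH:2]=[CH2:7])=[S:6])cc1>>COC(=O)c1ccc(S[C:4](=[O:5])[S:6][CH2:7][CH:2]=[CH2:9])cc1`, which bonds have to be made and broken, and what stands at the reacting atoms on each side? S6-C7 has to be made and O5-C9 has to be broken. As drawn, from left to right, this step is a [3,3] rearrangement of an O-allylic thiono compound to the S-allylic thiolo compound, drawn as one step.

The reactant is `[CH2:7]=[CH:2][CH2:9][O:5][C:4](=[S:6])Sc1ccc(C(=O)OC)cc1`. Its carbon C4 carries three heteroatoms: S6 by a double bond, O5 by a single bond, and, by a further single bond, an unlabelled sulfur that links C4 to a benzene ring. That ring bears a methyl ester group para to the sulfur. O5 carries the allyl chain: the methylene carbon C9, the alkene carbon C2 with its one hydrogen, and the terminal methylene carbon C7, joined to C2 by a double bond. Read in order, S6, C4, O5, C9, C2 and C7 make a chain of six atoms with a double bond at each end.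

The product is `[CH2:9]=[CH:2][CH2:7][S:6][C:4](=[O:5])Sc1ccc(C(=O)OC)cc1`. In it, S6 carries the allyl chain through C7, the carbon that ends the alkene of the reactant. C4-O5 rises to a double bond, and S6-C4 drops to a single bond, which leaves C4 as a carbonyl carbon between two sulfur atoms. C9-C2 rises to a double bond, and C2-C7 drops to a single bond, which leaves C9 as the terminal methylene carbon of the product.

By reaction energy is meant the difference between the reactant and the product, each at its lowest located minimum; electronic energies in the gas phase are used throughout; only the level of the energy changes: the geometries are those of B3LYP-D3(BJ)/def2-SVP. For this step the calculation gives a reaction energy of -12.5 kcal/mol at M06-2X/def2-TZVP and of -13.4 kcal/mol at ωB97M-V/def2-TZVP: a shift of -0.9 kcal/mol. Within the class, over 344 counted steps, shifts run from -1.8 kcal/mol to -1.1 kcal/mol in eight cases of ten, with a median of -1.4 kcal/mol; this step is among those counted and lies over that span. As to a further step of the class, take 1.4 kcal/mol off the value at M06-2X/def2-TZVP, and the result estimates its reaction energy at ωB97M-V/def2-TZVP, give or take 0.4 kcal/mol, that span's farthest reach from its median; it is the shift's spread that the margin measures: how near either level comes to the true value is another matter. On this step: -12.5 kcal/mol less 1.4 kcal/mol gives -13.9 kcal/mol, against -13.4 kcal/mol at ωB97M-V/def2-TZVP; the difference, 0.5 kcal/mol, is outside the margin.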